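Bonds to make and bonds to break, each named by its named atoms, come straight off the drawing: `C[CH2:1][C:2](O)(O)[OH:5].O=[C:6]=[O:7]>>O[C:2](O)=[O:5].C[CH2:1][C:6](=O)[OH:7]`. The bonds that change in this step: a carbon-carbon bond forms, a hydrogen-oxygen bond forms, a carbon-carbon bond breaks, a hydrogen-oxygen bond breaks, a carbon-oxygen single bond becomes a double bond and a carbon-oxygen double bond becomes a single bond; the members of its class, steps that start from two molecules, drawn from a public data set and recomputed here, share this pattern. For the class it counts which bonds change and which of them share an atom, nothing else in the molecules; no member has more than 10 non-hydrogen atoms. C1-C6 and O7-H5 have to be made, C1-C2 and H5-O5 have to be broken. One reactant has C2 bearing three hydroxyl groups, one of them O5 with its hydrogen H5. C2 also bears an ethyl group through C1, the methylene carbon, which carries two hydrogens and a methyl group. The other reactant is carbon dioxide, with C6 in the middle, double-bonded to O7 and to an unlabelled oxygen. C2-O5 rises to a double bond, and C6-O7 drops to a single bond. At the saddle point the reacting atoms C1, C2, O5, H5, O7 and C6 form a ring of six atoms. The products are carbonic acid, where C2 now bears a double bond to O5 and two hydroxyl groups, and propanoic acid, where C6 now bears the ethyl group through C1, a double bond to the unlabelled oxygen and the hydroxyl group O7-H5. Geometries from B3LYP-D3(BJ)/def2-SVP; on them electronic energies in the gas phase, barriers from the separated molecules. Between M06-2X/def2-TZVP and ωB97M-V/def2-TZVP this step's barrier moves by +0.4 kcal/mol: from 73.2 kcal/mol to 73.6 kcal/mol. For that change the class's median is +1.4 kcal/mol over 119 steps computed alike; eight of ten lie between -0.2 kcal/mol and +2.2 kcal/mol; this step lies inside that span. The class's median move, +1.4 kcal/mol, is smaller than the allowance, so it is the allowance that counts; for a next step computed alike expect the barrier at ωB97M-V/def2-TZVP within 1.6 kcal/mol of its barrier at M06-2X/def2-TZVP plus the class's median: it held in eight of ten or more of these steps. This step's own barriers, 73.2 kcal/mol at M06-2X/def2-TZVP and 73.6 kcal/mol at ωB97M-V/def2-TZVP, differ by 0.4 kcal/mol; adding the median gives 74.6 kcal/mol and leaves 1.0 kcal/mol: within the allowance; on this step the median added makes the miss larger, not smaller. The 119 steps counted include this step.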